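I start with what the forecaster had in hand: the structures, the bonds that change, the level, the medium and the question. It had no number from the calculation and no geometry of the saddle point. I put the same drawing in front of me: `CC(C)/[C:2](=[CH:5]/[O:3][C:9](C)=O)[C:6](C)=[O:7]>>CC(C)/[C:2]([CH:5]=[O:3])=[C:6](\C)[O:7][C:9](C)=O`. As drawn, from left to right, this step is a 1,5-shift of an acyl group between the two oxygens of an enol ester of a 1,3-dicarbonyl compound.

I read the left side. C9 is the acetyl carbon, and it is bonded to O3. O3 is bonded to C5, and C5 is double-bonded to C2. C2 carries the isopropyl group and is joined to C6. C6 carries a methyl group and is double-bonded to O7, the ketone oxygen. Now the right side. C9 is bonded to O7 there, and O3 has become an aldehyde oxygen on C5. So O7-C9 forms and O3-C9 breaks. C5-O3 rises to a double bond. O7-C6 drops to a single bond. C6-C2 rises to a double bond. C2-C5 drops to a single bond. One molecule goes to one molecule. I commit to that reading and move on.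

Now the forecaster's reasoning. The forecaster reasoned that the transfer could be concerted. It reasoned that no charged intermediate would be needed. The forecaster pictured C9 as roughly tetrahedral, with both of its carbon-oxygen bonds partial. Electrons would have to migrate through C5, C2 and C6 in that picture.

The barrier comes next. The forecaster judged that C9 should be electrophilic enough for attack by O7. It reasoned that a polarized transition state would get no stabilization from surroundings in the gas phase. The forecaster concluded that the barrier should be that of a sigmatropic-type shift with heteroatom participation.

The shape of the transition state comes after that. The forecaster reasoned that the two carbon-oxygen bonds at C9 would be equivalent in kind. It inferred that the transition state should be nearly symmetric. Both partial bonds would be stretched to about the same length, and the forecaster guessed one value for the two of them. The position should be central.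

That is the whole forecast. I turn to energies. The level is ωB97M-V/def2-TZVP//B3LYP-D3(BJ)/def2-SVP in the gas phase and the energies are given in electronic energy, unless something else is named; a barrier is counted from the reactant at its lowest located minimum. I take the two ends of the path, and the calculation has a 4.1 kcal/mol reaction energy in electronic energy between the separate, relaxed molecules of the two sides at ωB97M-V/def2-TZVP//B3LYP-D3(BJ)/def2-SVP in the gas phase.

How high is the climb between them? With the saddle point and the minima on both sides kept as optimised at B3LYP-D3(BJ)/def2-SVP, the barrier in electronic energy above the reactant at its lowest located minimum in the gas phase comes to 18.5 kcal/mol at B3LYP-D3(BJ)/def2-SVP, 18.3 kcal/mol at B3LYP-D3(BJ)/def2-TZVP, 20.1 kcal/mol at ωB97X-D/6-311+G(d,p), 20.7 kcal/mol at ωB97X-D/def2-TZVP and 20.0 kcal/mol at ωB97M-V/def2-TZVP. The blind forecast of 30.0 kcal/mol for the barrier in electronic energy above the reactant at its lowest located minimum at ωB97M-V/def2-TZVP//B3LYP-D3(BJ)/def2-SVP in the gas phase came out 10.0 kcal/mol too high.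

I take the forming bond, from its finished form back to the top of the climb. The calculation gives O7-C9 measuring 1.38 Å at the product end of the path. The optimised structure has O7-C9 measuring 1.73 Å at the transition state. The forecast of 1.95 Å for O7-C9 came out 0.22 Å too long.

The breaking bond gets the same treatment, from its intact form onward. In the calculation I find O3-C9 measuring 1.38 Å at the reactant end of the path. Then comes O3-C9 measuring 1.74 Å at the transition state. The forecast of 1.95 Å for O3-C9 came out 0.21 Å too long.

How far have the bonds come? The bond orders are of Wiberg's kind, in the IAO basis and the charges are IAO charges, at B3LYP-D3(BJ)/def2-SVP. I look at the two bonds on C9, where the computed structure has a bond order of 0.48 for O7-C9 at the transition state and a bond order of 0.47 for O3-C9. The chain between the oxygens carries a bond order of 1.32 for C6-C2, a bond order of 1.42 for C5-O3 and a bond order of 1.40 for O7-C6. Its remaining link has a bond order of 1.38 for C2-C5. I put these on a scale. O7-C9 stands at 48% of its change in bond order. O3-C9 stands at 53% of its change in bond order. On average the two forming and breaking bonds stand at 50% of their change in bond order. Along the path the bonds change in one stage. The blind forecast that the transition state would be central holds: the transition state is central.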